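Look at the step as drawn, `CC(C)C[C:1]#[N+:2][N-:4][C:7](C1CC1)=[O:3]>>CC(C)C[c:1]1[n:2][n:4][c:7](C2CC2)[o:3]1`. C1 carries an isobutyl group and is triply bonded to N2, which bears the positive formal charge. Its neighbour N4 bears the negative formal charge and is joined to C7. C7 holds a cyclopropyl ring and a carbonyl oxygen, O3. As drawn, from left to right, this step is a ring closure of an N-acyl nitrile imine to a 1,3,4-oxadiazole.

So what has to happen? Read along the chain C1, N2, N4, C7, O3, and you see that its two ends have to meet. The one bond that forms is C1-O3, and as drawn nothing breaks. The product carries a five-membered ring. The bonds of the chain are also drawn differently on the two sides: in the reactant, C1-N2 is triple, C7-O3 is double and N4-C7 is single. That leaves you with some open questions. How close are the two ends at the top of the path? Does O3 reach C1 while the carbonyl is still intact? And what does the climb cost?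

Start with the distance. The calculation places C1-O3 at 2.32 Å at the transition state, against C1-O3 at 1.37 Å at the product end of the path.

Now to bond orders and charges: the bond orders are of Wiberg's kind, in the IAO basis and the charges are IAO charges, at B3LYP-D3(BJ)/def2-SVP. How far has the new bond got? The optimised structure has C1-O3 with a bond order of 0.21 at the transition state, and C1-O3 has made 16% of its change in bond order. And the bonds along the chain? There you read C1-N2 with a bond order of 2.26, C7-O3 with a bond order of 1.60 and N4-C7 with a bond order of 1.22. What about the charges at the two ends of the new bond? Compare C1 with a charge of 0.10 e at the reactant end of the path with C1 with a charge of 0.18 e at the transition state. For the oxygen, the pair is O3 with a charge of -0.50 e at the reactant end of the path and O3 with a charge of -0.47 e at the transition state.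

Where on the path does all this lie? This is an early transition state, and along the path the bonds change in one stage.

Now the energies: what follows is free energy (low modes after Grimme, 1 M) at B3LYP-D3(BJ)/def2-TZVP on geometries from B3LYP-D3(BJ)/def2-SVP in the gas phase, with each barrier counted from the reactant at its lowest located minimum, wherever nothing else is named. How high is the climb? The calculation gives a barrier of 8.0 kcal/mol at B3LYP-D3(BJ)/def2-TZVP//B3LYP-D3(BJ)/def2-SVP in the gas phase, in free energy (low modes after Grimme, 1 M), above the reactant at its lowest located minimum. And where does the step end? It ends at a reaction energy of -26.0 kcal/mol at B3LYP-D3(BJ)/def2-TZVP//B3LYP-D3(BJ)/def2-SVP in the gas phase, in free energy (low modes after Grimme, 1 M), between the reactant and the product, each at its lowest located minimum. For steps of this kind the more reliable ωB97M-V/def2-TZVP puts the reaction energy about 10 kcal/mol lower than B3LYP-D3(BJ)/def2-TZVP does, which would make it about -36 kcal/mol in free energy for this step.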